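I start with what is drawn. The dipole is `[CH2:6]=[NH+:1][CH2-:9]`. N1 sits in the middle and carries one hydrogen and the formal plus charge. C6 is a methylene end, joined to N1 by a double bond. C9 is a methylene end with the formal minus charge, joined to N1 by a single bond. Neither end carries a substituent. The alkene is `COC[CH:8]=[CH2:4]`. C4 is its bare methylene end. C8 carries one hydrogen and the methoxymethyl group. That group puts an ether oxygen one carbon away from C8. It is the one substituent in the system.

Now the change. The reaction as drawn is `[CH2:6]=[NH+:1][CH2-:9].COC[CH:8]=[CH2:4]>>COC[C@H:8]1[CH2:9][NH:1][CH2:6][CH2:4]1`. Two bonds form, C6-C4 and C9-C8. C6-N1 drops to a single bond. C4-C8 drops to a single bond as well. The new ring holds five atoms: N1, C6, C4, C8 and C9. C8 now bears four different groups.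

Where is the fork? Both paths make C6-C4 and C9-C8. I commit to that. The fork lies in the name of the approach. Path 1 is endo and ends at `COC[C@@H:8]1[CH2:4][CH2:6][NH:1][CH2:9]1`. Path 2 is exo and ends at `COC[C@H:8]1[CH2:4][CH2:6][NH:1][CH2:9]1`. The two drawings differ at C8 and nowhere else. They are mirror images, and the hand drawn is arbitrary: each path gives both enantiomers.

What would one expect from these structures? The forecaster pictured the ether oxygen near the hydrogen on N1 in the endo approach. The forecaster reasoned that the flexible chain could reach that hydrogen. The forecaster reasoned that nothing would screen this attraction. It judged that the attraction would outweigh the penalty of placing the chain over the dipole. The forecaster expected that path 1 would have the lower barrier.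

The level is ωB97M-V/def2-TZVP//B3LYP-D3(BJ)/def2-SVP in the gas phase, the energies are given in electronic energy and a barrier is counted from the separated molecules, unless something else is named. The blind forecast that path 1 would have the lower barrier does not hold: the barrier in electronic energy above the separated molecules at ωB97M-V/def2-TZVP//B3LYP-D3(BJ)/def2-SVP in the gas phase on path 1, 0.0 kcal/mol, and that on path 2, -0.3 kcal/mol, are about the same.

Now I go to the saddle points. I fix my terms for them: the bond orders are of Wiberg's kind, in the IAO basis and the charges are IAO charges, at B3LYP-D3(BJ)/def2-SVP. Where do they stand on the path? The transition state is early in both paths. I take path 1 on its own. At the transition state of path 1, C6-C4 and C9-C8 are about equally far along. Now path 2. C6-C4 and C9-C8 are about equally far along at the transition state of path 2.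

Do the two saddle points differ in anything I can name? I check the two forming bonds and the four carbons at their ends. The two paths are about the same in the share of its change in bond order that C6-C4 has made, the share of its change in bond order that C9-C8 has made, the charge on C6, the charge on C9, the charge on C4 and the charge on C8, all at the transition state.

I return to the energies and put the two barriers side by side. The barrier in electronic energy above the separated molecules at ωB97M-V/def2-TZVP//B3LYP-D3(BJ)/def2-SVP in the gas phase of path 2 and that of path 1 lie 0.3 kcal/mol apart, which counts as about the same. Path 2 and path 1 lie too close to name a winner.

I also want the barriers from the method that made the geometries. The barrier in electronic energy above the separated molecules at B3LYP-D3(BJ)/def2-SVP in the gas phase on path 1, -2.6 kcal/mol, and that on path 2, -2.6 kcal/mol, are about the same.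

One question remains: what does the finished ring come to, counted from the separated molecules? The reaction energy in electronic energy between the separate, relaxed molecules of the two sides at ωB97M-V/def2-TZVP//B3LYP-D3(BJ)/def2-SVP in the gas phase on path 1, -73.9 kcal/mol, and that on path 2, -73.9 kcal/mol, are about the same.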